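`C/[CH:3]=[CH:1]/[CH:4]=[CH2:7].C[C:2]#[C:5]C#N>>C[C@@H:3]1[CH:1]=[CH:4][CH2:7][C:5](C#N)=[C:2]1C`

`CO/[CH:3]=[CH:1]/[CH:4]=[CH2:7].C[C:2]#[C:5]C#N>>CO[C@H:3]1[CH:1]=[CH:4][CH2:7][C:5](C#N)=[C:2]1C`

Each of the two reactions drawn here, read from left to right, is a Diels-Alder reaction with an alkyne as the dienophile.

Both the methyl member and the methoxy member use the same alkyne and the same four-carbon diene chain. The alkyne has its triple bond between C2 and C5, a methyl group on C2 and a cyano group on C5. The diene chain runs C3, C1, C4, C7, with double bonds at C1-C3 and C7-C4, and C7 is a bare methylene end. In both reactions two new bonds form, C7-C5 and C3-C2, and no bond breaks outright. C7-C4 and C1-C3 each drop to a single bond, C4-C1 rises to a double bond, and C5-C2 goes from triple to double. The one change sits on C3: the methyl member carries a methyl group there, and the methoxy member carries a methoxy group, bound through its oxygen. C3 is an end of the diene and gains a bond, so the changed group stands directly on a reacting atom. Each product is a ring of six carbons with double bonds at C4-C1 and C5-C2. In that ring C7 is a methylene, C2 keeps the methyl group of the alkyne, C5 keeps the cyano group, and C3 holds a hydrogen and the changed group.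

No lower barrier is named where the two lie within 1.0 kcal/mol; the two barriers have the same kind of zero: the separated molecules; the geometries come from the gas phase for both media; all barriers here are electronic energies from one level, B3LYP-D3(BJ)/def2-SVP.

The methyl member's barrier stands at 18.7 kcal/mol and the methoxy member's at 17.2 kcal/mol in the gas phase; the gap is 1.5 kcal/mol, and the lower barrier is the methoxy member's.

In a conductor-like polarizable continuum model of toluene the barrier is 18.6 kcal/mol for the methyl member and 17.2 kcal/mol for the methoxy member: the two lie 1.4 kcal/mol apart, and the methoxy member has the lower barrier.

With the change of medium the methyl member's barrier moves by -0.1 kcal/mol and the methoxy member's by 0.0 kcal/mol; taken as the methoxy member's barrier less the methyl member's, the gap is -1.5 kcal/mol in the gas phase and -1.4 kcal/mol in the conductor-like model of toluene, a move of 0.1 kcal/mol.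

Across 210 counted pairs of 233 reactions in this class, by size, the median move is 0.3 kcal/mol for a barrier and 0.2 kcal/mol for a gap, and eight gaps of ten move by 0.5 kcal/mol or less; taken over the 135 pairs whose gap is called in the gas phase: the same order in the conductor-like model of toluene in 126, the other order in none, too close to call in 9; this pair is among those counted.

Should a further pair of this class come up, the gap in the gas phase stands for the gap in the conductor-like model of toluene, give or take 0.5 kcal/mol in eight cases of ten; a barrier by itself moves by 0.3 kcal/mol in the median, more than a gap (0.2 kcal/mol) but less than twice as far; none of these numbers says how accurate the continuum model is.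

This pair's gap moves by 0.1 kcal/mol, within the allowance of 0.5 kcal/mol; the order of the two holds, with the methoxy member the lower in the gas phase as in the conductor-like model of toluene.

How often such an estimate holds was counted on some computed cases of the class; for further cases it may hold less often.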